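A forecaster meets this step with the drawing and the list of bonds that change: `O=[S:2]1(=O)[CH2:8][C:3](c2cccc(Cl)c2)=[C:1](C(F)(F)F)[CH2:4]1>>O=[S:2]=O.FC(F)(F)[C:1]([C:3](c1cccc(Cl)c1)=[CH2:8])=[CH2:4]`. The step drawn here, read from left to right, is a cheletropic loss of sulfur dioxide from a 3-sulfolene to a diene. The five-membered ring holds S2, C8, C3, C1 and C4, with C3 and C1 joined by the ring's double bond. C3 bears the aryl group and C1 the trifluoromethyl group. C8-S2 and C4-S2 break, C8-C3 and C1-C4 rise to double bonds, and C3-C1 drops to a single bond. What the forecaster could not see is any number of the calculation: an energy, a length, a bond order.

The forecaster reasoned that two fairly strong carbon-sulfur bonds would have to stretch past their normal length before the new pi bonds formed, and it judged the barrier from that. It reasoned that the aryl group on C3 would stabilise the allylic character building at C8, probably mistakenly, since C3 is the middle carbon of that allyl unit, where an aryl group gives little stabilisation. It expected C8-S2 to be the longer bond at the transition state, with C4-S2 the shorter. It thought the trifluoromethyl group on C1 would disfavour electron density at C4 (a mistake, as this acceptor tends to stabilise nearby negative charge) and so would reinforce that difference. It judged that the transition state would be central, between bonded reactant and separated products.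

What has to be known first is the shape of the path. The path has a single stage. Its transition state carries a single imaginary frequency of 301i cm-1. Which bonds move in that mode? Of the stretching of the two breaking bonds in the imaginary mode, C8-S2 makes up 53%, and of the stretching of the two breaking bonds in the imaginary mode, C4-S2 makes up 47%.

How far has each carbon-sulfur bond stretched there? On the aryl side the calculation has C8-S2 at 1.83 Å at the reactant end of the path. The transition state has C8-S2 at 2.19 Å at the transition state. The forecast of 2.45 Å for C8-S2 was 0.26 Å too long. The bond on the trifluoromethyl side needs the same check. The optimised structures place C4-S2 at 1.84 Å at the reactant end of the path beside C4-S2 at 2.43 Å at the transition state. The forecast of 2.30 Å for C4-S2 was 0.13 Å too short, which counts as a hit. The guess that C8-S2 would be the longer bond at the transition state did not hold: C4-S2 is the longer.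

A distance alone leaves a question open: what bonding remains at that geometry? Charges are IAO charges and bond orders are Wiberg bond orders in the IAO basis, at B3LYP-D3(BJ)/def2-SVP. The two bonds to sulfur show a C8-S2 bond order of 0.41 at the transition state and a C4-S2 bond order of 0.29. The carbon frame shows a C8-C3 bond order of 1.33, a C1-C4 bond order of 1.42 and a C3-C1 bond order of 1.39. And the charge at sulfur? The calculation has S2 with a charge of 1.93 e at the reactant end of the path and S2 with a charge of 1.53 e at the transition state. How much of each change has happened by then? C8-S2 has covered 47% of the way to its product bond order, and C4-S2 has covered 61% of the way to its product bond order. On average the two breaking bonds stand at 54% of their change in bond order. The step carries a synchronicity of 0.87 at the transition state. As for the look of the transition state, the blind forecast that the transition state would be central holds: the transition state is central.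

The energy remains to be asked about. What follows is enthalpy at ωB97M-V/def2-TZVP on geometries from B3LYP-D3(BJ)/def2-SVP in the gas phase wherever nothing else is named, with each barrier counted from the reactant at its lowest located minimum. The balance of the whole step is a reaction energy in enthalpy between the separate, relaxed molecules of the two sides at ωB97M-V/def2-TZVP//B3LYP-D3(BJ)/def2-SVP in the gas phase that comes to 13.9 kcal/mol. How high does the transition state stand? The barrier in enthalpy above the reactant at its lowest located minimum in the gas phase, always with the saddle point and the minima on both sides as optimised at B3LYP-D3(BJ)/def2-SVP, comes to 18.3 kcal/mol at B3LYP-D3(BJ)/def2-SVP, 21.7 kcal/mol at B3LYP-D3(BJ)/6-31G(d), 28.6 kcal/mol at M06-2X/6-31G(d), 27.3 kcal/mol at ωB97X-D/def2-SVP and 32.5 kcal/mol at ωB97M-V/def2-TZVP. The blind forecast of 32.0 kcal/mol for the barrier in enthalpy above the reactant at its lowest located minimum at ωB97M-V/def2-TZVP//B3LYP-D3(BJ)/def2-SVP in the gas phase was 0.5 kcal/mol too low, which counts as a hit.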